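The question is which bonds change in `C[c:8]1[n:3][n:7][n:2](-c2ccccc2C=O)[n:1]1>>C[C:8]#[N+:1][N-:2]c1ccccc1C=O.[N:3]#[N:7]`, and how large the barrier of this step is.

A methyl group sits on C8 of the reactant `C[c:8]1[n:3][n:7][n:2](-c2ccccc2C=O)[n:1]1`, and a phenyl ring sits on N2. That phenyl ring carries a formyl group on the ring carbon next to the one bonded to N2. The neighbours of C8 within the heterocycle are N1 and N3; those of N2 are N1 and N7. As drawn, from left to right, this step is a loss of dinitrogen from a 2,5-disubstituted tetrazole to a nitrile imine.

The tetrazole ring has five atoms, one carbon and four nitrogens, and the reactant as drawn carries no formal charge. Going round the ring, C8 is bonded to N3, N3 to N7, N7 to N2, N2 to N1, and N1 to C8. As drawn, C8 has three neighbours: the methyl carbon, N1 and N3.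

Two bonds of the ring break, C8-N3 and N2-N7, and these two bonds share no atom. One molecule thereby gives two. N3 and N7 stay bonded to each other and separate from the rest as dinitrogen, `[N:3]#[N:7]`, with a triple bond N7-N3. The remaining three ring atoms stay joined as an open chain, running from C8 through N1 to N2. The methyl group, the phenyl ring and the formyl group take part in none of the bond changes: the methyl group stays on C8, and the phenyl ring with its formyl group stays on N2.

What is new in the nitrile imine `C[C:8]#[N+:1][N-:2]c1ccccc1C=O` is the triple bond C8-N1, a positive formal charge on N1 and a negative formal charge on N2. These two charges cancel, so this product is neutral overall.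

Counted from the reactant at its lowest located minimum; in this class one molecule passes through the saddle point; all at B3LYP-D3(BJ)/def2-SVP, geometries and harmonic frequencies too, as an ideal gas at 298.15 K and 1 atm. A Gibbs free energy of activation adds to the electronic barrier the changes in zero-point energy, thermal enthalpy and, times minus the temperature, entropy. A correction of -4.6 kcal/mol leads from 37.5 kcal/mol in electronic energy to 32.9 kcal/mol in free energy. By itself the entropy term is -1.6 kcal/mol: on one molecule's way to the saddle point, translation and nearly all rotation stay as they were. 197 reactions of the class are counted: their median correction is -4.7 kcal/mol, and four of five run from -5.0 kcal/mol to -4.1 kcal/mol; here it lies inside that range. A margin of 0.6 kcal/mol around the electronic barrier less 4.7 kcal/mol took in at least four in five of these reactions: keep it for a further reaction. For this reaction the median correction gives 32.8 kcal/mol, the computed barrier 32.9 kcal/mol: a gap of 0.1 kcal/mol, inside the margin.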